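`COC/[CH:1]=[CH:6]/[CH:2]=[CH2:5].O=C[C:3](F)=[CH2:8]`

Two bonds have to be made, C5-C3 and C1-C8, and I read them off the step as drawn: `COC/[CH:1]=[CH:6]/[CH:2]=[CH2:5].O=C[C:3](F)=[CH2:8]>>COC[C@H:1]1[CH:6]=[CH:2][CH2:5][C@@:3](F)(C=O)[CH2:8]1`. No bond has to break outright. C3-C8 drops to a single bond. C5-C2 and C6-C1 drop to single bonds as well. C2-C6 rises to a double bond.

The step drawn here, read from left to right, is a Diels-Alder reaction.

I check the atoms. C1 carries the methoxymethyl group, and C5 is a methylene end. C3 carries fluorine and the formyl group, and C8 is a methylene end. The product holds a new ring of six carbons: C1, C6, C2, C5, C3, C8. That settles the structures.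

Now the saddle point. There the reacting atoms form a ring of six atoms, and the shape is endo, with formyl as the reference group. It was optimised at B3LYP-D3(BJ)/def2-SVP, and so were the minima on both sides. Every other level is a single point on those structures. I have three questions. How high is the barrier at the level of the geometry? What does each other level give? How far does each one stand from the level of the geometry?

I fix my convention now: the setting, unless another is named: electronic energy, B3LYP-D3(BJ)/def2-SVP, the gas phase, with a barrier measured from the separated molecules. The calculation starts me off with a barrier that comes to 8.6 kcal/mol above the separated molecules, in electronic energy at B3LYP-D3(BJ)/def2-SVP in the gas phase. I take the single points one functional at a time, and within a functional one basis set at a time. The opening entry is a barrier that comes to 11.6 kcal/mol above the separated molecules, in electronic energy at M06-2X/6-31G(d)//B3LYP-D3(BJ)/def2-SVP in the gas phase. Next I write down a barrier that comes to 13.0 kcal/mol above the separated molecules, in electronic energy at ωB97X-D/def2-SVP//B3LYP-D3(BJ)/def2-SVP in the gas phase. The basis set changes now, and I note a barrier that comes to 16.9 kcal/mol above the separated molecules, in electronic energy at ωB97X-D/def2-TZVP//B3LYP-D3(BJ)/def2-SVP in the gas phase. The closing entry is a barrier that comes to 16.3 kcal/mol above the separated molecules, in electronic energy at ωB97M-V/def2-TZVP//B3LYP-D3(BJ)/def2-SVP in the gas phase.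

Now I look at the far end of the path. What separates the product from the two reactants? The level of the geometry gives a reaction energy of -46.6 kcal/mol between the separate, relaxed molecules of the two sides, in electronic energy at B3LYP-D3(BJ)/def2-SVP in the gas phase. I keep the same order for the single points. The opening entry here is a reaction energy of -53.2 kcal/mol between the separate, relaxed molecules of the two sides, in electronic energy at M06-2X/6-31G(d)//B3LYP-D3(BJ)/def2-SVP in the gas phase. Next I write down a reaction energy of -54.3 kcal/mol between the separate, relaxed molecules of the two sides, in electronic energy at ωB97X-D/def2-SVP//B3LYP-D3(BJ)/def2-SVP in the gas phase. Then I note a reaction energy of -47.9 kcal/mol between the separate, relaxed molecules of the two sides, in electronic energy at ωB97X-D/def2-TZVP//B3LYP-D3(BJ)/def2-SVP in the gas phase. The closing entry is a reaction energy of -49.7 kcal/mol between the separate, relaxed molecules of the two sides, in electronic energy at ωB97M-V/def2-TZVP//B3LYP-D3(BJ)/def2-SVP in the gas phase.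

That leaves my third question, and I return to the barrier. I hold each single point against the level of the geometry, one at a time. To begin, from B3LYP-D3(BJ)/def2-SVP to M06-2X/6-31G(d)//B3LYP-D3(BJ)/def2-SVP the barrier, counted from the separated molecules, rises by 3.0 kcal/mol; both barriers are in electronic energy in the gas phase. Second, from B3LYP-D3(BJ)/def2-SVP to ωB97X-D/def2-SVP//B3LYP-D3(BJ)/def2-SVP the barrier, counted from the separated molecules, rises by 4.4 kcal/mol; both barriers are in electronic energy in the gas phase. Third, from B3LYP-D3(BJ)/def2-SVP to ωB97X-D/def2-TZVP//B3LYP-D3(BJ)/def2-SVP the barrier, counted from the separated molecules, rises by 8.3 kcal/mol; both barriers are in electronic energy in the gas phase. And for the closing pair, from B3LYP-D3(BJ)/def2-SVP to ωB97M-V/def2-TZVP//B3LYP-D3(BJ)/def2-SVP the barrier, counted from the separated molecules, rises by 7.7 kcal/mol; both barriers are in electronic energy in the gas phase.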